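Study notes, one step, read off the drawing first: `CC(=O)Nc1c[c:7]([O:5][CH2:10][CH:3]=[CH2:9])[cH:2][cH:8][cH:1]1>>CC(=O)NC1=C[C:7](=[O:5])[C@H:2]([CH2:9][CH:3]=[CH2:10])[CH:8]=[CH:1]1`. On the left, C7 of a benzene ring carries the ether oxygen O5, and O5 carries the allyl chain C10, C3, C9, with C9 as the methylene end of its double bond. C2 is the ring carbon next to C7, and it bears one hydrogen. The acetamido group sits on the ring carbon meta to C7 and para to C2. On the right, O5 is a carbonyl oxygen on C7, C2 carries the allyl chain through C9, and C10 is the new methylene end.

So C2-C9 forms and O5-C10 breaks. C7-O5 rises to a double bond, C10-C3 rises to a double bond and C8-C1 rises to a double bond. C2-C7, C3-C9 and C2-C8 each drop to a single bond. The step drawn here, read from left to right, is a Claisen-type [3,3]-sigmatropic rearrangement of an allyl vinyl or allyl aryl ether, sulfide or amine. At the saddle point, six of the labelled atoms form a ring, in a chair.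

The forecaster reasoned that bonding at C2 would spend part of the ring's stabilisation at the transition state. It reasoned that donation from the acetamido nitrogen should lower the barrier somewhat. For the reaction energy, the forecaster thought that the lost ring stabilisation would be roughly offset by the new carbonyl and its conjugation with the nitrogen, and that the product would lie below the reactant.

Now the height of the climb. What follows is electronic energy at ωB97M-V/def2-TZVP on geometries from B3LYP-D3(BJ)/def2-SVP in the gas phase, with each barrier counted from the minimum at the reactant end of the path, wherever nothing else is named. The calculation gives a 38.8 kcal/mol barrier at ωB97M-V/def2-TZVP//B3LYP-D3(BJ)/def2-SVP in the gas phase, in electronic energy, above the minimum at the reactant end of the path. The blind forecast of 30.0 kcal/mol for the barrier in electronic energy above the minimum at the reactant end of the path at ωB97M-V/def2-TZVP//B3LYP-D3(BJ)/def2-SVP in the gas phase was 8.8 kcal/mol too low.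

Next, the kind of energy. Zero-point energy is the energy of vibration that a structure keeps even at absolute zero. With it included, the climb stands at a 37.5 kcal/mol barrier at ωB97M-V/def2-TZVP//B3LYP-D3(BJ)/def2-SVP in the gas phase, in electronic energy with zero-point energy, above the minimum at the reactant end of the path. At B3LYP-D3(BJ)/def2-SVP in the gas phase, electronic energy with zero-point energy in place of electronic energy lowers the barrier, counted from the minimum at the reactant end of the path, by 1.3 kcal/mol. Enthalpy brings a 37.1 kcal/mol barrier at ωB97M-V/def2-TZVP//B3LYP-D3(BJ)/def2-SVP in the gas phase, in enthalpy, above the minimum at the reactant end of the path. At B3LYP-D3(BJ)/def2-SVP in the gas phase, enthalpy in place of electronic energy lowers the barrier, counted from the minimum at the reactant end of the path, by 1.7 kcal/mol. The harmonic free energy gives a 38.9 kcal/mol barrier at ωB97M-V/def2-TZVP//B3LYP-D3(BJ)/def2-SVP in the gas phase, in free energy (harmonic, 1 atm), above the minimum at the reactant end of the path. At B3LYP-D3(BJ)/def2-SVP in the gas phase, free energy (harmonic, 1 atm) in place of electronic energy moves the barrier, counted from the minimum at the reactant end of the path, by 0.1 kcal/mol: the two values count as about the same. The Grimme treatment of the low modes gives a 38.4 kcal/mol barrier at ωB97M-V/def2-TZVP//B3LYP-D3(BJ)/def2-SVP in the gas phase, in free energy (low modes after Grimme, 1 atm), above the minimum at the reactant end of the path. At B3LYP-D3(BJ)/def2-SVP in the gas phase, free energy (low modes after Grimme, 1 atm) in place of electronic energy moves the barrier, counted from the minimum at the reactant end of the path, by 0.4 kcal/mol: the two values count as about the same. Changing the standard state gives a 38.4 kcal/mol barrier at ωB97M-V/def2-TZVP//B3LYP-D3(BJ)/def2-SVP in the gas phase, in free energy (low modes after Grimme, 1 M), above the minimum at the reactant end of the path.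

Now the level of theory, with the geometries kept. On the geometries optimised at B3LYP-D3(BJ)/def2-SVP, the saddle point's and those of the minima on both sides, the barrier in electronic energy above the minimum at the reactant end of the path in the gas phase comes to 32.9 kcal/mol at B3LYP-D3(BJ)/def2-SVP, 34.6 kcal/mol at B3LYP/6-31G(d), 39.0 kcal/mol at ωB97X-D/def2-TZVP and 38.8 kcal/mol at ωB97M-V/def2-TZVP. Taking the shifts one at a time, in electronic energy in the gas phase, the change from B3LYP-D3(BJ)/def2-SVP to B3LYP/6-31G(d)//B3LYP-D3(BJ)/def2-SVP raises the barrier, counted from the minimum at the reactant end of the path, by 1.7 kcal/mol. For the second comparison, in electronic energy in the gas phase, the change from B3LYP-D3(BJ)/def2-SVP to ωB97X-D/def2-TZVP//B3LYP-D3(BJ)/def2-SVP raises the barrier, counted from the minimum at the reactant end of the path, by 6.1 kcal/mol.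

Last, where the step leads. The geometry's own level gives a 9.0 kcal/mol reaction energy at B3LYP-D3(BJ)/def2-SVP in the gas phase, in electronic energy, between the minima at the two ends of the path. The step ends with an 8.0 kcal/mol reaction energy at ωB97M-V/def2-TZVP//B3LYP-D3(BJ)/def2-SVP in the gas phase, in electronic energy, between the minima at the two ends of the path. The blind forecast of -3.0 kcal/mol for the reaction energy in electronic energy between the minima at the two ends of the path at ωB97M-V/def2-TZVP//B3LYP-D3(BJ)/def2-SVP in the gas phase was 11.0 kcal/mol too low.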